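Read the drawn structures before trusting any story about them. In `C[NH:8][CH:6]=O`, N8 carries a methyl group and a hydrogen, and it sits on C6, which bears a hydrogen and a doubly bonded oxygen. In `[H]/N=[CH:3]\[O:2]N`, O2 carries an amino group and sits on C3, which bears a hydrogen and a doubly bonded imine nitrogen. The whole exchange is drawn as `C[NH:8][CH:6]=O.[H]/N=[CH:3]\[O:2]N>>[H]/N=[CH:3]\[NH:8]C.N[O:2][CH:6]=O`. N8-C3 and C6-O2 form, while C3-O2 and N8-C6 break. At the transition state the reacting atoms C3, O2, C6 and N8 make a ring of four atoms.

The forecaster expected N8 to reach C3 first, so that N8-C3 would change before N8-C6. It reasoned that C6-O2 would form and N8-C6 would break mostly after the saddle point. The path should then run in two stages through a single saddle. The forecaster judged the bonds traded on each side to be of comparable strength, so the transition state should sit near the middle of the path. The forecaster argued that the ring of four and poor orbital alignment would make the exchange costly.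

Now for the test of all this. Energies are given in electronic energy at B3LYP-D3(BJ)/def2-SVP in the gas phase, unless something else is named, and a barrier is counted from the complex of the two partners. For the bonds, the charges are IAO charges and the bond orders are of Wiberg's kind, in the IAO basis.

How far apart do N8 and C3 stand near the start? 2% into the stretch of the path in which the bonds change, the electronic energy at B3LYP-D3(BJ)/def2-SVP in the gas phase stands at 19.5 kcal/mol above the complex of the two partners; N8-C3 is 2.31 Å long (bond order 0.06), C6-O2 is 2.25 Å long (0.06), C3-O2 is 1.40 Å long (0.98), N8-C6 is 1.37 Å long (1.19).

Where does the saddle point lie on this stretch? The transition state comes at 41% of the stretch of the path in which the bonds change. The blind forecast that the transition state would be central holds: judged by how far the bond changes have come, the transition state is central.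

What do the four changing bonds look like at that point? 41% into the stretch of the path in which the bonds change, the electronic energy at B3LYP-D3(BJ)/def2-SVP in the gas phase stands at 62.1 kcal/mol above the complex of the two partners; N8-C3 is 1.74 Å long (bond order 0.60), C6-O2 is 1.78 Å long (0.46), C3-O2 is 1.84 Å long (0.41), N8-C6 is 1.54 Å long (0.81).

How high is this saddle point, then? The climb comes out as a barrier of 62.1 kcal/mol in electronic energy above the complex of the two partners at B3LYP-D3(BJ)/def2-SVP in the gas phase. Beside it stands a barrier of 63.1 kcal/mol in electronic energy above the complex of the two partners at ωB97M-V/def2-TZVP//B3LYP-D3(BJ)/def2-SVP in the gas phase. On the height, the blind forecast of 42.0 kcal/mol for the barrier in electronic energy above the complex of the two partners at B3LYP-D3(BJ)/def2-SVP in the gas phase lies 20.1 kcal/mol under the calculated value.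

Do C3-O2 and N8-C6 change together, or one after the other? Along the path N8-C6 lags behind C3-O2.

And at which place on the stretch does each of these two bonds reach its halfway mark? C3-O2 is half changed at 34% of the stretch of the path in which the bonds change, and N8-C6 is half changed at 55% of that stretch. The blind forecast that the path would run in two stages does not hold: along the path the bonds change in one stage. Turning to the two bonds at the nitrogen, the forecast that N8-C3 would change before N8-C6 along the path has the numbers leaning in its favour: they put N8-C3 ahead at the transition state, though not by enough on every measure for a firm call.

What remains of C3-O2 and N8-C6 near the close of the stretch? 99% into the stretch of the path in which the bonds change, the electronic energy at B3LYP-D3(BJ)/def2-SVP in the gas phase stands at 16.7 kcal/mol above the complex of the two partners; N8-C3 is 1.39 Å long (bond order 1.11), C6-O2 is 1.34 Å long (1.09), C3-O2 is 2.61 Å long (0.01), N8-C6 is 2.38 Å long (0.08). The point at 99% of that stretch is not the path's end: its energy stands 14.3 kcal/mol above the minimum at the product end of the path. The calculation gives a reaction energy in electronic energy between the minima at the two ends of the path at B3LYP-D3(BJ)/def2-SVP in the gas phase that comes to 2.4 kcal/mol.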